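The bonds that have to be made and broken are read from the atom labels of the drawn reaction, `C[N-:7][N+:4]#[C:9]c1ccc([N+](=O)[O-])cc1.FC(F)(F)[N:6]=[CH2:2]>>C[N:7]1[N:4]=[C:9](c2ccc([N+](=O)[O-])cc2)[N:6](C(F)(F)F)[CH2:2]1`. As drawn, from left to right, this step is a 1,3-dipolar cycloaddition of a nitrile imine to an imine. Two bonds form, C9-N6 and N7-C2. No atom leaves its partner in this step, and no bond breaks outright. C9-N4, a triple bond in the nitrile imine, drops to a double bond. N6-C2, a double bond in the imine, drops to a single bond. The left side holds two molecules. In the nitrile imine, the reacting atoms are a chain of three, N7, N4 and C9. N7 bears a methyl group and a formal negative charge, N4 bears a formal positive charge, and C9 bears a benzene ring with a nitro group in the para position. In the imine, N6 bears a trifluoromethyl group, and C2 is a methylene end with two hydrogens. The right side holds one molecule, a five-membered ring of three nitrogen atoms and two carbon atoms, running N7, N4, C9, N6, C2 and back to N7. The formal charges of N7 and N4 are absent from this ring. C2 stands between two nitrogen atoms, N6 and N7. Each of those two nitrogen atoms has three neighbours, one of them outside the ring: the methyl carbon at N7 and the trifluoromethyl carbon at N6. Reaction energies are differences between the separate, relaxed molecules of the two sides; electronic energies in the gas phase are used throughout; one set of geometries, optimised at B3LYP-D3(BJ)/def2-SVP, serves both levels. This step's reaction energy reads -61.4 kcal/mol at B3LYP-D3(BJ)/def2-SVP and -52.5 kcal/mol at B3LYP-D3(BJ)/def2-TZVP: the reaction energy shifts by +8.9 kcal/mol. Among the 56 steps counted for this class, the shift has a median of +7.8 kcal/mol, eight of ten from +6.6 kcal/mol to +9.8 kcal/mol; this step, not one of those counted, lies inside that span. For a further step of this class, add 7.8 kcal/mol to the value at B3LYP-D3(BJ)/def2-SVP, and the result estimates that step's reaction energy at B3LYP-D3(BJ)/def2-TZVP, usually to within 2.0 kcal/mol, that span's farthest reach from its median; it is the shift's spread that the margin measures: how near either level comes to the true value is another matter. Applied to this step, the rule turns -61.4 kcal/mol into -53.6 kcal/mol (plus 7.8 kcal/mol); the calculation at B3LYP-D3(BJ)/def2-TZVP has -52.5 kcal/mol; the two values lie 1.1 kcal/mol apart, inside the margin; without the median shift the two values lie 8.9 kcal/mol apart.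

How often such an estimate holds was counted on some computed cases of the class; for further cases it may hold less often.

On the same geometries the more reliable ωB97M-V/def2-TZVP gives this step a reaction energy of -66.3 kcal/mol.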